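`C[C:9]([O:5][C@H:1](c1ccc([N+](=O)[O-])cc1)[CH:2]=[CH2:4])=[CH2:3]`

"How high is the barrier of this step, and how far does the number differ from level to level?"

Start with the ring of six reacting atoms at the saddle point: O5, C1, C2, C4, C3 and C9. The step as drawn runs `C[C:9]([O:5][C@H:1](c1ccc([N+](=O)[O-])cc1)[CH:2]=[CH2:4])=[CH2:3]>>C[C:9](=[O:5])[CH2:3][CH2:4]/[CH:2]=[CH:1]\c1ccc([N+](=O)[O-])cc1`. Now read the left side. O5 links C1 to C9. C1 carries the nitrophenyl ring and C2, and C2 is double-bonded to C4. C9 carries a methyl group and a double bond to C3. On the right side, C9 is a ketone carbon, a chain runs from it through C3 and C4 to C2, and C2 is double-bonded to C1, which carries the nitrophenyl ring.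

So C3-C4 forms and O5-C1 breaks. C9-O5 rises to a double bond, and C1-C2 rises to a double bond. C3-C9 drops to a single bond, and C2-C4 drops to a single bond. As drawn, from left to right, this step is a Claisen-type [3,3]-sigmatropic rearrangement of an allyl vinyl or allyl aryl ether, sulfide or amine. At the saddle point the six atoms lie roughly as in the boat form of cyclohexane.

The saddle point and the minima on both sides were optimised at B3LYP-D3(BJ)/def2-SVP in the gas phase. Two further levels, B3LYP-D3(BJ)/6-31G(d) and B3LYP-D3(BJ)/def2-TZVP, are single points on those geometries. That leaves three questions. How high is the saddle point? What does each single point give for it? And where does the product lie?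

For the energies, here the level is B3LYP-D3(BJ)/def2-SVP in the gas phase, energies are told in electronic energy and a barrier is measured from the reactant at its lowest located minimum, save where something else is named. The calculation assigns this step a barrier that comes to 27.7 kcal/mol above the reactant at its lowest located minimum, in electronic energy at B3LYP-D3(BJ)/def2-SVP in the gas phase. The first single point yields a barrier that comes to 26.2 kcal/mol above the reactant at its lowest located minimum, in electronic energy at B3LYP-D3(BJ)/6-31G(d)//B3LYP-D3(BJ)/def2-SVP in the gas phase. The second yields a barrier that comes to 27.0 kcal/mol above the reactant at its lowest located minimum, in electronic energy at B3LYP-D3(BJ)/def2-TZVP//B3LYP-D3(BJ)/def2-SVP in the gas phase.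

Now the product against the reactant. At the geometry's own level, the step has a -23.5 kcal/mol reaction energy between the reactant and the product, each at its lowest located minimum, in electronic energy at B3LYP-D3(BJ)/def2-SVP in the gas phase. Next comes a -23.9 kcal/mol reaction energy between the reactant and the product, each at its lowest located minimum, in electronic energy at B3LYP-D3(BJ)/6-31G(d)//B3LYP-D3(BJ)/def2-SVP in the gas phase. Then comes a -22.1 kcal/mol reaction energy between the reactant and the product, each at its lowest located minimum, in electronic energy at B3LYP-D3(BJ)/def2-TZVP//B3LYP-D3(BJ)/def2-SVP in the gas phase.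

Back to your question on the barrier, taking the single points in the same order. From B3LYP-D3(BJ)/def2-SVP to B3LYP-D3(BJ)/6-31G(d)//B3LYP-D3(BJ)/def2-SVP the barrier, counted from the reactant at its lowest located minimum, falls by 1.5 kcal/mol; both barriers are in electronic energy in the gas phase. From B3LYP-D3(BJ)/def2-SVP to B3LYP-D3(BJ)/def2-TZVP//B3LYP-D3(BJ)/def2-SVP the barrier, counted from the reactant at its lowest located minimum, moves by 0.7 kcal/mol: the two values count as about the same; both barriers are in electronic energy in the gas phase. Outside that comparison, ωB97M-V/def2-TZVP, which benchmarks usually find more accurate, gives this step a barrier of 35.2 kcal/mol on the same geometries.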